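Start with the groups on the reacting atoms. In `CC[c:7]1o[cH:8][cH:4][cH:9]1` the ring oxygen is flanked by C7 and C8. C7 carries an ethyl group, while C8 carries only a hydrogen. In `N#C[C:3]#[C:5]C#N` the triple bond C3-C5 has a cyano group at each end.

Which bonds have to change to reach `CC[C@:7]12O[C@H:8]([CH:4]=[CH:9]1)[C:5](C#N)=[C:3]2C#N`? C7-C3 forms and C8-C5 forms. C7-C9 drops to a single bond, as does C4-C8, and C9-C4 rises to a double bond. C3-C5 goes from triple to double. At the transition state the reacting atoms form a ring of six atoms, and in the product the oxygen bridges C7 and C8.

How high would the climb be, judged from the structures alone? The forecaster reasoned that the two cyano groups make the alkyne a strongly activated partner for a furan whose oxygen feeds electron density into the ring. It expected the ethyl group to push the barrier up only marginally. The forecaster thought that the furan would give up the special stability of its ring reluctantly, so that the barrier should not vanish. On the energy of reaction, the forecaster argued that two new sigma bonds should outweigh what the ring and the bicyclic frame cost, and that an alkyne should give back a good deal on becoming an alkene.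

A convention is needed before any energy is quoted: the level is ωB97M-V/def2-TZVP//B3LYP-D3(BJ)/def2-SVP in the gas phase and the energies are given in electronic energy, unless something else is named; a barrier is counted from the separated molecules. The saddle point then stands at a barrier in electronic energy above the separated molecules at ωB97M-V/def2-TZVP//B3LYP-D3(BJ)/def2-SVP in the gas phase that comes to 12.3 kcal/mol. The blind forecast of 13.0 kcal/mol for the barrier in electronic energy above the separated molecules at ωB97M-V/def2-TZVP//B3LYP-D3(BJ)/def2-SVP in the gas phase came out 0.7 kcal/mol too high, which counts as a hit. For the product side, the blind forecast of -26.0 kcal/mol for the reaction energy in electronic energy between the separate, relaxed molecules of the two sides at ωB97M-V/def2-TZVP//B3LYP-D3(BJ)/def2-SVP in the gas phase came out 2.1 kcal/mol too low.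

What happens to this one saddle point when the kind of energy is changed? As for the vibrational ground level, going from electronic energy to electronic energy with zero-point energy at B3LYP-D3(BJ)/def2-SVP in the gas phase moves the barrier, counted from the separated molecules, by 0.6 kcal/mol, which counts as about the same. One step on, going from electronic energy to enthalpy at B3LYP-D3(BJ)/def2-SVP in the gas phase moves the barrier, counted from the separated molecules, by 0.0 kcal/mol, which counts as about the same.

Free energy is the next kind. Here going from electronic energy to free energy (harmonic, 1 atm) at B3LYP-D3(BJ)/def2-SVP in the gas phase raises the barrier, counted from the separated molecules, by 11.6 kcal/mol, and the calculation arrives at a barrier in free energy (harmonic, 1 atm) above the separated molecules at ωB97M-V/def2-TZVP//B3LYP-D3(BJ)/def2-SVP in the gas phase that comes to 24.0 kcal/mol. With the low modes treated separately, the result is a barrier in free energy (low modes after Grimme, 1 atm) above the separated molecules at ωB97M-V/def2-TZVP//B3LYP-D3(BJ)/def2-SVP in the gas phase that comes to 24.4 kcal/mol.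

The last question is the standard state. For dissolved species the convention refers every free energy to a concentration of one mole per litre rather than to a gas at one atmosphere. In the harmonic treatment the computed value is a barrier in free energy (harmonic, 1 M) above the separated molecules at ωB97M-V/def2-TZVP//B3LYP-D3(BJ)/def2-SVP in the gas phase that comes to 22.1 kcal/mol.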